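`C[C:3]([CH:4]=[CH2:6])=[CH2:2].C[C:8]([N+](=O)[O-])=[CH2:7]`

Question: what does exchanging the methyl group on C3 of the diene for a bromine atom do to the barrier of the cycloaddition with the nitroalkene, and what does each transition state look like?

Start with the drawn structures. The methyl member combines `C[C:3]([CH:4]=[CH2:6])=[CH2:2]` with `C[C:8]([N+](=O)[O-])=[CH2:7]`, and the bromo member combines `Br[C:3]([CH:4]=[CH2:6])=[CH2:2]` with that same nitroalkene. C3 is an inner carbon of the diene. It takes no new bond itself but stands next to C2, which does. On the other partner, C8 bears the nitro group and a methyl group, and C7 is a plain methylene end. Two bonds form, C6-C7 and C2-C8, and a six-membered ring closes. C4-C3 rises to a double bond, and C6-C4, C3-C2 and C7-C8 each drop to a single bond. The products are `CC1=CCC[C@@](C)([N+](=O)[O-])C1` and `C[C@@]1([N+](=O)[O-])CCC=C(Br)C1`. Both members pass through an endo transition state whose reacting atoms form a ring of six atoms.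

From the structures alone, the forecaster expected electron density to flow from the diene toward the nitro-bearing partner as the bonds form. The forecaster reasoned that a methyl group on C3 would act as a mild donor and would make the diene a better nucleophile. Bromine was expected to pull density away inductively, and its lone-pair donation was thought to be weak and poorly placed on the central carbon. The forecaster thought that the polarisability of bromine might give back part of this penalty. It therefore expected the methyl member to have the lower barrier, with a gap that should stay small.

For the energies, unless something else is named, an energy here is an electronic energy at ωB97M-V/def2-TZVP on geometries from B3LYP-D3(BJ)/def2-SVP in the gas phase, and a barrier is counted from the separated molecules. On the order of the two barriers, the blind forecast that the methyl member would have the lower barrier holds: the barrier in electronic energy above the separated molecules at ωB97M-V/def2-TZVP//B3LYP-D3(BJ)/def2-SVP in the gas phase for the bromo member, 18.5 kcal/mol, is higher than that for the methyl member, 17.3 kcal/mol. Going from one member to the other, the barrier in electronic energy above the separated molecules at ωB97M-V/def2-TZVP//B3LYP-D3(BJ)/def2-SVP in the gas phase of the bromo member lies 1.2 kcal/mol above that of the methyl member. The blind forecast of 1.5 kcal/mol for the gap by which the methyl member would lie below the other, both barriers taken in electronic energy above the separated molecules at ωB97M-V/def2-TZVP//B3LYP-D3(BJ)/def2-SVP in the gas phase, came out 0.3 kcal/mol too large, which counts as a hit.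

Now the transition states, bond by bond; by bond order is meant the Wiberg bond order in the IAO basis, at B3LYP-D3(BJ)/def2-SVP. The changed group stands beside C2. The bond to ask about is C2-C8, set against C6-C7. In the calculation, at the transition state of the methyl member, C2-C8 is less advanced than C6-C7. Likewise, C6-C7 is further along than C2-C8 at the transition state of the bromo member. As for how far the bonds have come, the two members are about the same in the mean share of their change in bond order that the two forming bonds have made, the share of its change in bond order that C6-C7 has made and the share of its change in bond order that C2-C8 has made, all at the transition state. On the position along the path, the transition state is early in both members. How evenly do the six bonds change? The optimised structures show that the synchronicity at the transition state of the bromo member, 0.74, is larger than that at the transition state of the methyl member, 0.66. Where the step ends, the reaction energy in electronic energy between the separate, relaxed molecules of the two sides at ωB97M-V/def2-TZVP//B3LYP-D3(BJ)/def2-SVP in the gas phase for the methyl member, -50.5 kcal/mol, and that for the bromo member, -50.6 kcal/mol, are about the same. At the geometry's own level, the barrier in electronic energy above the separated molecules at B3LYP-D3(BJ)/def2-SVP in the gas phase for the methyl member, 9.2 kcal/mol, is lower than that for the bromo member, 11.2 kcal/mol.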